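`C1CC1[N+:4]([BH3-:1])=[CH2:9]>>C1CC1[N:4]([BH2:1])[CH3:9]`

`COc1ccc([N+:4]([BH3-:1])=[CH2:9])cc1>>COc1ccc([N:4]([BH2:1])[CH3:9])cc1`

Taken from left to right as drawn, each of the two reactions is a hydride shift from boron to carbon in the Lewis adduct of a borane and an imine.

The single change between the two reactions is the group on N4: a three-membered carbon ring in the cyclopropyl member, a six-membered aromatic ring bearing a methoxy group in the 4-methoxyphenyl member. The left-hand side of each reaction is one molecule, in which N4 carries a positive formal charge and B1 a negative one. There, B1 bears three hydrogens, H1 among them, and N4 is doubly bonded to the methylene carbon C9. The right-hand side is again one molecule, and it has no formal charges. There, B1 bears two hydrogens and C9 is the carbon of a methyl group. The H1-C9 bond is new on the right-hand side. The B1-H1 bond is lost, and C9-N4 drops to a single bond. These changes are the same in both members. On both sides of both reactions, the changed group is bonded to N4 through a ring carbon, and it therefore sits on an atom whose bonds change. In the 4-methoxyphenyl member, the methoxy group stands on the ring carbon opposite the one bonded to N4.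

The four reaction energies are electronic energies, computed for the gas phase; one definition serves both members: right-hand side less left-hand side, taken between the reactant and the product, each at its lowest located minimum; a difference of 1.0 kcal/mol or less is too close to call; above that, the lower reaction energy is the more negative or less positive one; reactants and products keep the structures optimised at B3LYP-D3(BJ)/def2-SVP, at whichever level their energy is computed.

The reaction energies at M06-2X/def2-TZVP are -30.4 kcal/mol (the cyclopropyl member) and -31.9 kcal/mol (the 4-methoxyphenyl member); the difference comes to 1.5 kcal/mol, and the lower value belongs to the 4-methoxyphenyl member.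

The cyclopropyl member's reaction energy at ωB97M-V/def2-TZVP amounts to -30.1 kcal/mol, the 4-methoxyphenyl member's to -31.0 kcal/mol: too close to call, the difference being 0.9 kcal/mol.

The difference, the 4-methoxyphenyl member's reaction energy less the cyclopropyl member's, is itself a reaction energy: that of a formal exchange, the 4-methoxyphenyl member's reaction run forwards and the cyclopropyl member's run backwards.

As the level changes, the cyclopropyl member's reaction energy shifts by +0.3 kcal/mol, the 4-methoxyphenyl member's by +0.9 kcal/mol; the difference was -1.5 kcal/mol and becomes -0.9 kcal/mol: a change of 0.6 kcal/mol.

Within the class (130 counted pairs from 95 reactions), this change of level shifts a reaction energy by 0.6 kcal/mol and the difference within a pair by 0.2 kcal/mol, median sizes; in eight pairs out of ten the difference changes by at most 0.4 kcal/mol; for the 90 pairs that can be ranked at M06-2X/def2-TZVP, the ranking at ωB97M-V/def2-TZVP is the same in 83, reversed in none and too close to call in 7; this pair was itself counted for the class.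

If a pair is a new one of this class, carry the difference at M06-2X/def2-TZVP over unchanged; eight times out of ten the difference at ωB97M-V/def2-TZVP lies within 0.4 kcal/mol of that; the ranking is kept in 83 of 90 ranked pairs; a difference changes by 0.2 kcal/mol in the median, a reaction energy on its own shifts by 0.6 kcal/mol: at least twice as much; the 0.4 kcal/mol reflects how the differences scatter, not how accurate either level is.

In this pair the difference changes by 0.6 kcal/mol, outside the rule's 0.4 kcal/mol; at M06-2X/def2-TZVP the lower reaction energy belongs to the 4-methoxyphenyl member; at ωB97M-V/def2-TZVP the call is too close.

How often such an estimate holds was counted on some computed cases of the class; for further cases it may hold less often.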